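`CC[N+:2](=[CH2:9])[O-:6].O=C1OC[CH:8]=[CH:3]1>>CC[N:2]1[CH2:9][C@H:8]2COC(=O)[C@H:3]2[O:6]1`

`c1ccc([N+:2](=[CH2:9])[O-:6])cc1.O=C1OC[CH:8]=[CH:3]1>>O=C1OC[C@H:8]2[CH2:9][N:2](c3ccccc3)[O:6][C@@H:3]12`

The two reactions drawn here belong to one class: read from left to right, each is a 1,3-dipolar cycloaddition of a nitrone to an alkene.

Both the ethyl member and the phenyl member use the same alkene, a five-membered lactone whose ring holds a carbonyl carbon, the ring oxygen, a methylene carbon and the two alkene carbons C8 and C3. C3 stands next to the carbonyl carbon, and C8 stands next to the methylene carbon. The nitrone in both has the same three-atom core: a methylene end, C9, double-bonded to the positively charged N2, which also carries the negatively charged O6. In both reactions two bonds form, C9-C8 and O6-C3. C9-N2 drops to a single bond, and C8-C3 drops to a single bond. No bond breaks in the drawing. The one group that is changed sits on N2: an ethyl group in the ethyl member, and in the phenyl member a phenyl ring bound through one of its carbons. N2 takes part in neither new bond, but it stands right next to C9 and O6, the two nitrone atoms that each take one. The lactone ring stays whole in each product, and a new five-membered ring, made of O6, N2, C9, C8 and C3, shares C8 and C3 with it. The products are two neutral bicyclic compounds that carry the ethyl group or the phenyl group on N2.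

For either member a barrier is the height above the separated molecules; the kind of energy and the level stay the same throughout: electronic energy, at B3LYP-D3(BJ)/def2-SVP; the energies in both media rest on the geometries optimised in the gas phase; which barrier is the lower is said only for gaps over 1.0 kcal/mol. The members are compared by their exo transition states, and the endo ones are left out.

In the gas phase one finds a barrier of 7.9 kcal/mol for the ethyl member and of 3.3 kcal/mol for the phenyl member; between the two lies a gap of 4.6 kcal/mol, the phenyl member being the lower.

The ethyl member's barrier stands at 8.4 kcal/mol and the phenyl member's at 4.0 kcal/mol in a conductor-like polarizable continuum model of toluene: the two lie 4.4 kcal/mol apart, and the phenyl member has the lower barrier.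

Set against the gas phase, the conductor-like model of toluene moves the ethyl member's barrier by +0.5 kcal/mol and the phenyl member's by +0.7 kcal/mol; the phenyl member's barrier less the ethyl member's makes a gap of -4.6 kcal/mol before the change and of -4.4 kcal/mol after, a move of 0.2 kcal/mol.

For the 211 pairs counted in this class, which 286 reactions make up, a gap moves by 0.3 kcal/mol in the median where a barrier moves by 1.6 kcal/mol (sizes alone), and by 0.5 kcal/mol or less in eight pairs of ten; where the gap is called in the gas phase, in 136 pairs, the order holds in the conductor-like model of toluene in 125, turns in none and is too close to call in 11; the count takes in this pair too.

If a further pair of this class is in question, take the gap in the gas phase as the estimate of the gap in the conductor-like model of toluene, usually to within 0.5 kcal/mol; a barrier by itself moves by 1.6 kcal/mol in the median, at least twice as far as a gap (0.3 kcal/mol); these numbers leave aside how near the continuum model comes to the truth.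

This pair's gap moves by 0.2 kcal/mol, within the allowance of 0.5 kcal/mol; the pair's order holds: the phenyl member has the lower barrier in the gas phase and in the conductor-like model of toluene.

How often such an estimate holds was counted on some computed cases of the class; for further cases it may hold less often.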